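Study note, reading the drawing before anything else: `C[N:3]([SiH3:2])[C:8](c1ccc([N+](=O)[O-])cc1)=[O:6]>>C/[N:3]=[C:8](\c1ccc([N+](=O)[O-])cc1)[O:6][SiH3:2]`. The step drawn here, read from left to right, is a 1,3-shift of a silyl group from nitrogen to oxygen.

On the left stands an amide whose nitrogen, N3, carries three groups: a methyl group, the silyl group through Si2, and the carbonyl carbon C8. Si2 bears three hydrogens, and N3 is its one other neighbour. C8 has three neighbours: N3, O6 through a double bond, and a benzene ring. That ring has a nitro group para to C8. O6 is bonded to C8 alone and carries no further group. Read as a chain, the atoms run N3, C8, O6, with Si2 attached at the N3 end. The formal charges in both structures sit on the nitro group alone, a plus on its nitrogen and a minus on one of its oxygens, and each molecule is neutral overall. The benzene ring is the one ring in either molecule.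

Now the changes. One bond forms and one breaks: Si2-O6 forms, and Si2-N3 breaks. In the same step, N3-C8 rises to a double bond and C8-O6 drops to a single bond. The bond from N3 to the methyl group and the bond from C8 to the benzene ring are the same on both sides, and the nitro group is untouched.

The product is a silyl imidate. N3 now bears the methyl group and a double bond to C8, C8 bears the benzene ring and a single bond to O6, and O6 bears the silyl group.

In this class one molecule passes through the saddle point; level, geometries and harmonic frequencies: B3LYP-D3(BJ)/def2-SVP, gas phase; both barriers count from the reactant at its lowest located minimum. The energy that vibrations keep at absolute zero, the zero-point energy, differs between starting point and saddle point: that difference is added. A correction of -0.4 kcal/mol leads from 12.6 kcal/mol in electronic energy to 12.2 kcal/mol with zero-point energy. 104 reactions counted for the class: a median correction of -0.5 kcal/mol, four in five between -0.8 kcal/mol and -0.3 kcal/mol. A margin of 0.3 kcal/mol around the electronic barrier less 0.5 kcal/mol took in at least four in five of these reactions: keep it for a further reaction. Here: 12.1 kcal/mol with the median correction, 12.2 kcal/mol by the calculation: 0.1 kcal/mol apart, inside the margin.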